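`CC[C@@:1]1(CC(=O)OC)[CH2:6][C:4](=O)[O:7]1>>CC[C:1](CC(=O)OC)=[O:7].O=[C:4]=[CH2:6]`

`CC[C@@:1]1(c2cc(F)cc(F)c2)[CH2:6][C:4](=O)[O:7]1>>CC[C:1](c1cc(F)cc(F)c1)=[O:7].O=[C:4]=[CH2:6]`

Each of the two reactions drawn here, read from left to right, is a [2+2] cycloreversion of a beta-lactone to a ketene and a carbonyl compound.

One thing differs between the two structures: the group on C1, a (methoxycarbonyl)methyl in the (methoxycarbonyl)methyl member and a 3,5-difluorophenyl in the 3,5-difluorophenyl member. Each reactant is a beta-lactone, a ring of four atoms with a carbonyl in it. Going round: C1, then the methylene carbon C6, then the carbonyl carbon C4, then the ring oxygen O7, and back to C1. C1 carries an ethyl group and the varied group besides its two ring bonds, and its configuration is drawn.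

In both members two ring bonds break, C6-C1 and O7-C4, and no bond forms between atoms that were apart. The ones that stay, C6-C4 and C1-O7, each rise to a double bond. Note for later: the varied group sits directly on a reacting atom, C1, an end of the breaking bond C6-C1.

In the (methoxycarbonyl)methyl member a methylene links C1 to a methyl ester, whose carbonyl carbon is two bonds from C1. In the 3,5-difluorophenyl member a benzene ring carbon is bonded straight to C1, and the two fluorines stand on the meta carbons.

Products: C4 and C6 leave as ketene in both members. C1 and O7 end up as a ketone carbonyl, with the ethyl group on one side and the varied group on the other.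

At 1.0 kcal/mol or less a gap counts as too close to call; every barrier below is an electronic energy in the gas phase; the geometries come from B3LYP-D3(BJ)/def2-SVP for both levels; the zero of both barriers is the reactant at its lowest located minimum.

At M06-2X/def2-TZVP the calculation gives 56.3 kcal/mol for the (methoxycarbonyl)methyl member and 54.5 kcal/mol for the 3,5-difluorophenyl member; the 3,5-difluorophenyl member's is the lower by 1.8 kcal/mol.

The barriers at ωB97M-V/def2-TZVP are 56.5 kcal/mol for the (methoxycarbonyl)methyl member and 55.7 kcal/mol for the 3,5-difluorophenyl member: the two lie 0.8 kcal/mol apart, too close to call.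

With the change of level the (methoxycarbonyl)methyl member's barrier moves by +0.2 kcal/mol and the 3,5-difluorophenyl member's by +1.2 kcal/mol: the gap (the 3,5-difluorophenyl member's barrier less the (methoxycarbonyl)methyl member's) goes from -1.8 kcal/mol to -0.8 kcal/mol and so moves by 1.0 kcal/mol.

Taking the counted pairs of the class together, 170 pairs of 138 reactions, by size, the median move is 0.6 kcal/mol for a barrier and 0.5 kcal/mol for a gap, and eight gaps of ten move by 0.9 kcal/mol or less; of the 134 pairs whose gap is called at M06-2X/def2-TZVP, the order is kept at ωB97M-V/def2-TZVP by 115, turned round by none and too close to call for 19; the count holds this pair too.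

As for a further pair of this class, carry the gap over from M06-2X/def2-TZVP to ωB97M-V/def2-TZVP unchanged and allow 0.9 kcal/mol, which covers eight cases of ten; a barrier by itself moves by 0.6 kcal/mol in the median, more than a gap (0.5 kcal/mol) but less than twice as far; none of these numbers says how accurate either level is.

This pair's own move of the gap, 1.0 kcal/mol, lies beyond the 0.9 kcal/mol of eight in ten; the pair's order, called at M06-2X/def2-TZVP, comes too close to call at ωB97M-V/def2-TZVP.

How often such an estimate holds was counted on some computed cases of the class; for further cases it may hold less often.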